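Notes, drawing in hand: `c1coc(/[C:7](=[CH:1]\CCC[CH:6]=[CH2:2])[CH:9]=[CH2:8])n1>>c1coc([C:7]2=[CH:9][CH2:8][CH2:2][C@H:6]3CCC[C@@H:1]32)n1`. C7 carries the oxazole ring and stands inside the four-carbon chain C1, C7, C9, C8, which has two double bonds, C1-C7 and C9-C8. C1 bears one hydrogen and a tether of three methylene groups. That tether ends at C6, and C6 is double-bonded to C2, a methylene end. C8 is a methylene end as well. C9 bears one hydrogen and sits next to C7, so the oxazole ring is on the atom between C1 and C9.

The step drawn here, read from left to right, is an intramolecular Diels-Alder reaction. Two bonds form, C1-C6 and C8-C2. C6-C2 drops to a single bond, C1-C7 drops to a single bond and C9-C8 drops to a single bond, while C7-C9 rises to a double bond. The product has a six-membered ring of C1, C7, C9, C8, C2 and C6, with the oxazole ring still on C7. A five-membered ring made from the tether is fused to it at C1-C6.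

The saddle point found for this step has the trans shape. It and the minima on both sides were optimised at B3LYP-D3(BJ)/def2-SVP, and every other level below is a single point on those geometries. How high is the barrier at the geometry's own level? How far does the number differ from level to level, and what happens to the reaction energy?

The setting, unless another is named: electronic energy, B3LYP-D3(BJ)/def2-SVP, the gas phase, with a barrier measured from the reactant at its lowest located minimum. For the step as drawn, the calculation arrives at a barrier that comes to 19.6 kcal/mol in electronic energy above the reactant at its lowest located minimum at B3LYP-D3(BJ)/def2-SVP in the gas phase. The step as a whole comes with a -37.4 kcal/mol reaction energy in electronic energy between the reactant and the product, each at its lowest located minimum at B3LYP-D3(BJ)/def2-SVP in the gas phase.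

What does B3LYP/6-31G(d) make of these structures? The step now has a barrier that comes to 22.9 kcal/mol in electronic energy above the reactant at its lowest located minimum at B3LYP/6-31G(d)//B3LYP-D3(BJ)/def2-SVP in the gas phase. The two ends are separated by a -36.1 kcal/mol reaction energy in electronic energy between the reactant and the product, each at its lowest located minimum at B3LYP/6-31G(d)//B3LYP-D3(BJ)/def2-SVP in the gas phase. Going from B3LYP-D3(BJ)/def2-SVP to B3LYP/6-31G(d)//B3LYP-D3(BJ)/def2-SVP, in electronic energy in the gas phase, raises the barrier, counted from the reactant at its lowest located minimum, by 3.3 kcal/mol.

Same basis set, now with the dispersion term in the name: what does B3LYP-D3(BJ)/6-31G(d) give? The saddle point comes out with a barrier that comes to 19.5 kcal/mol in electronic energy above the reactant at its lowest located minimum at B3LYP-D3(BJ)/6-31G(d)//B3LYP-D3(BJ)/def2-SVP in the gas phase. The whole step carries a -37.5 kcal/mol reaction energy in electronic energy between the reactant and the product, each at its lowest located minimum at B3LYP-D3(BJ)/6-31G(d)//B3LYP-D3(BJ)/def2-SVP in the gas phase. Going from B3LYP-D3(BJ)/def2-SVP to B3LYP-D3(BJ)/6-31G(d)//B3LYP-D3(BJ)/def2-SVP, in electronic energy in the gas phase, moves the barrier, counted from the reactant at its lowest located minimum, by 0.1 kcal/mol: the two values count as about the same.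

Next basis set, same functional: what about B3LYP-D3(BJ)/def2-TZVP? Here the step has a barrier that comes to 21.5 kcal/mol in electronic energy above the reactant at its lowest located minimum at B3LYP-D3(BJ)/def2-TZVP//B3LYP-D3(BJ)/def2-SVP in the gas phase. The two ends are separated by a -32.1 kcal/mol reaction energy in electronic energy between the reactant and the product, each at its lowest located minimum at B3LYP-D3(BJ)/def2-TZVP//B3LYP-D3(BJ)/def2-SVP in the gas phase. Going from B3LYP-D3(BJ)/def2-SVP to B3LYP-D3(BJ)/def2-TZVP//B3LYP-D3(BJ)/def2-SVP, in electronic energy in the gas phase, raises the barrier, counted from the reactant at its lowest located minimum, by 1.9 kcal/mol.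

Last, another functional on that basis set: what does M06-2X/def2-TZVP give? The saddle point comes out with a barrier that comes to 23.7 kcal/mol in electronic energy above the reactant at its lowest located minimum at M06-2X/def2-TZVP//B3LYP-D3(BJ)/def2-SVP in the gas phase. The whole step carries a -38.0 kcal/mol reaction energy in electronic energy between the reactant and the product, each at its lowest located minimum at M06-2X/def2-TZVP//B3LYP-D3(BJ)/def2-SVP in the gas phase. Going from B3LYP-D3(BJ)/def2-SVP to M06-2X/def2-TZVP//B3LYP-D3(BJ)/def2-SVP, in electronic energy in the gas phase, raises the barrier, counted from the reactant at its lowest located minimum, by 4.1 kcal/mol.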